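Start with what sits on the reacting atoms in this reaction: `C[N+:5]([C-:9](C1OCCO1)[CH:4]=[CH2:3])=[CH2:1]>>C[N:5]1[C:9](C2OCCO2)=[CH:4][CH2:3][CH2:1]1`. As drawn, from left to right, this step is a 1,5-electrocyclisation of a C-vinyl azomethine ylide. In the reactant, N5 carries the formal plus charge and a methyl group, and it is joined by a double bond to C1, a methylene end. C9, the next atom along, carries the formal minus charge and bears no hydrogen. Its three neighbours are N5, C4 and one carbon of a dioxolane ring, a saturated ring of three carbons and two oxygens. That ring carbon lies between the two oxygens and bears one hydrogen. C4 bears one hydrogen and is joined by a double bond to C3, a second methylene end. Read from end to end, C1, N5, C9, C4 and C3 make an open chain of five atoms with a methylene group at each end, and the methyl group and the dioxolane ring are its side groups. No bond within either side group changes in this step. The two chain ends must meet, and C1-C3 is the new bond. N5-C1 drops to a single bond, C4-C3 drops to a single bond, and C9-C4 rises to a double bond. The product has a new five-membered ring of N5, C9, C4, C3 and C1, and the formal charges are gone. In it N5 is a neutral ring nitrogen with its methyl group, C1 and C3 are methylene groups, and C9 bears the dioxolane ring and a double bond to C4.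
The geometries come from B3LYP-D3(BJ)/def2-SVP; the barriers, electronic energies in the gas phase, count from the reactant at its lowest located minimum. Between M06-2X/def2-TZVP and ωB97M-V/def2-TZVP this step's barrier moves by -2.0 kcal/mol: from 9.7 kcal/mol to 7.7 kcal/mol. In its class, 93 steps computed alike, the same change comes to -1.6 kcal/mol in the median and to between -2.4 kcal/mol and -1.4 kcal/mol in eight of ten: this step lies inside that span. The barrier at M06-2X/def2-TZVP with the class's median added came within 0.8 kcal/mol of the barrier at ωB97M-V/def2-TZVP in eight of ten or more of these steps: allow for as much on a next step of the class. For this step too the sum came within the allowance: 8.1 kcal/mol, 0.4 kcal/mol from its barrier at ωB97M-V/def2-TZVP; taken as it is, the barrier at M06-2X/def2-TZVP misses that at ωB97M-V/def2-TZVP by 2.0 kcal/mol; this step is itself among the 93 steps counted.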